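The bonds to be made and broken are read from the labelled reaction `Cc1ccc([C@@H:5]([O:6][C:7](C)=[O:3])[CH3:2])cc1>>C[C:7]([OH:3])=[O:6].Cc1ccc([CH:5]=[CH2:2])cc1`. The step drawn here, read from left to right, is an ester pyrolysis (syn elimination of an acid from a carboxylic or carbonic ester). One bond is made, H2-O3, and two are broken, H2-C2 and C5-O6. Three other bonds change order. C2-C5 rises to a double bond. O6-C7 rises to a double bond. C7-O3 drops to a single bond.

The reactant, `Cc1ccc([C@@H:5]([O:6][C:7](C)=[O:3])[CH3:2])cc1`, is the acetate ester of a secondary benzylic alcohol, and it carries no formal charge. C5 is the carbinol carbon and a stereocentre as drawn: it bears O6, one hydrogen, the methyl carbon C2 and a benzene ring with a methyl group in the para position. C2 bears three hydrogens, and H2 is one of them. O6 links C5 to the carbonyl carbon C7, O3 is the carbonyl oxygen, and C7 also bears the methyl group of the acetyl unit. The benzene ring, its methyl group and the acetyl methyl group hold none of the bonds that change.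

The chain C2, C5, O6, C7, O3 links the carbon that gives up H2 to the oxygen that takes it up. At the saddle point the reacting atoms form a ring of six atoms: this chain, closed by H2.

New in the products are the vinyl group of para-methylstyrene, `[CH2:2]=[CH:5]c1ccc(C)cc1`, where C5 now bears one hydrogen and C2 bears two, and the carboxylic acid group of acetic acid, `C[C:7](=[O:6])[OH:3]`, where O3 now bears the former H2 and O6 is the carbonyl oxygen.

Electronic energies in the gas phase, barriers from the reactant at its lowest located minimum; both levels on geometries from B3LYP-D3(BJ)/def2-SVP. This step's barrier is 42.3 kcal/mol at B3LYP-D3(BJ)/def2-SVP and 40.7 kcal/mol at B3LYP-D3(BJ)/def2-TZVP: it moves by -1.6 kcal/mol. Eight of ten of the 151 steps of its class computed alike show a move between -1.7 kcal/mol and 0.0 kcal/mol, with a median of -1.1 kcal/mol: this step lies inside that span. Add the class's median to a barrier at B3LYP-D3(BJ)/def2-SVP: in eight of ten or more of these steps the sum lay within 1.1 kcal/mol of the barrier at B3LYP-D3(BJ)/def2-TZVP; on a next step of the class allow for as much. For this step too the sum came within the allowance: 41.2 kcal/mol, 0.5 kcal/mol from its barrier at B3LYP-D3(BJ)/def2-TZVP; taken as it is, the barrier at B3LYP-D3(BJ)/def2-SVP misses that at B3LYP-D3(BJ)/def2-TZVP by 1.6 kcal/mol; this step is itself among the 151 steps counted. This step's barrier is better taken from ωB97M-V/def2-TZVP, which on the same geometries gives 48.7 kcal/mol.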